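At the saddle point of `O=S(=O)(c1ccccc1)[CH:8]=[N+:6]=[N-:1].CS[CH:9]=[CH2:4]>>CS[C@H:9]1[N:1]=[N:6][C@@H:8](S(=O)(=O)c2ccccc2)[CH2:4]1`, the reacting atoms form a ring of five atoms: C8, N6, N1, C9 and C4. As drawn, from left to right, this step is a 1,3-dipolar cycloaddition of a diazo compound to an alkene. On the left stands a chain of three atoms, C8, N6 and N1, with a positive formal charge on N6 and a negative one on N1. C8 carries one hydrogen and the phenylsulfonyl group. In the partner, C9 carries one hydrogen and the methylthio group, and C4 is a methylene end. Two bonds form, C8-C4 and N1-C9. C8-N6 drops to a single bond, and C4-C9 drops to a single bond. In the drawn product a double bond joins N1 and N6, and both C8 and C9 are stereocentres.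

The saddle point and the minima on both sides were optimised at B3LYP-D3(BJ)/def2-SVP in the gas phase, and every other level named here is a single point on those geometries. How high does the saddle point lie above the two separate molecules? What is the energy of the reaction between the two sides? And by how much does each number differ from one level to another? Energies are given in electronic energy at B3LYP-D3(BJ)/def2-SVP in the gas phase, unless something else is named, and a barrier is counted from the separated molecules.

The calculation finds a barrier in electronic energy above the separated molecules at B3LYP-D3(BJ)/def2-SVP in the gas phase that comes to 8.6 kcal/mol. For the two sides of the step, the optimised structures give a reaction energy in electronic energy between the separate, relaxed molecules of the two sides at B3LYP-D3(BJ)/def2-SVP in the gas phase that comes to -39.0 kcal/mol.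

Two of the single-point levels share a functional and a basis set, and their names differ by the dispersion term alone. Of this pair, next comes a barrier in electronic energy above the separated molecules at B3LYP/6-31G(d)//B3LYP-D3(BJ)/def2-SVP in the gas phase that comes to 20.7 kcal/mol. Beside it stands a reaction energy in electronic energy between the separate, relaxed molecules of the two sides at B3LYP/6-31G(d)//B3LYP-D3(BJ)/def2-SVP in the gas phase that comes to -32.7 kcal/mol. Set against B3LYP-D3(BJ)/def2-SVP, B3LYP/6-31G(d)//B3LYP-D3(BJ)/def2-SVP raises the barrier, counted from the separated molecules, by 12.1 kcal/mol, both in electronic energy in the gas phase. The partner in the pair, with the dispersion term in its name, brings a barrier in electronic energy above the separated molecules at B3LYP-D3(BJ)/6-31G(d)//B3LYP-D3(BJ)/def2-SVP in the gas phase that comes to 7.5 kcal/mol. For the two sides of the step, the same geometries yield a reaction energy in electronic energy between the separate, relaxed molecules of the two sides at B3LYP-D3(BJ)/6-31G(d)//B3LYP-D3(BJ)/def2-SVP in the gas phase that comes to -42.0 kcal/mol. Set against B3LYP-D3(BJ)/def2-SVP, B3LYP-D3(BJ)/6-31G(d)//B3LYP-D3(BJ)/def2-SVP lowers the barrier, counted from the separated molecules, by 1.1 kcal/mol, both in electronic energy in the gas phase.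

One single point remains, with another functional and another basis set. It brings a barrier in electronic energy above the separated molecules at ωB97X-D/def2-TZVP//B3LYP-D3(BJ)/def2-SVP in the gas phase that comes to 18.6 kcal/mol. Beside that barrier stands a reaction energy in electronic energy between the separate, relaxed molecules of the two sides at ωB97X-D/def2-TZVP//B3LYP-D3(BJ)/def2-SVP in the gas phase that comes to -37.3 kcal/mol. Set against B3LYP-D3(BJ)/def2-SVP, ωB97X-D/def2-TZVP//B3LYP-D3(BJ)/def2-SVP raises the barrier, counted from the separated molecules, by 10.0 kcal/mol, both in electronic energy in the gas phase.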